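`C/[N+:6]([CH2-:7])=[CH:8]/c1ccc(F)cc1.C[CH:1]=[CH2:3]>>C[N:6]1[CH2:7][C@@H:1](C)[CH2:3][C@@H:8]1c1ccc(F)cc1`

`C/[N+:6]([CH2-:7])=[CH:8]/c1ccc(F)cc1.FC(F)(F)[CH:1]=[CH2:3]>>C[N:6]1[CH2:7][C@H:1](C(F)(F)F)[CH2:3][C@H:8]1c1ccc(F)cc1`

The pair shown is made of two reactions of a single class: from left to right as drawn, a 1,3-dipolar cycloaddition of an azomethine ylide to an alkene each time.

Both reactions start from one and the same azomethine ylide. In it N6 carries a methyl group and the positive formal charge, C7 is a methylene end with the negative formal charge, and C8 bears a para-fluorophenyl group and is drawn with a double bond to N6. Beside the ylide, the left-hand side of each reaction holds an alkene, with its double bond between C1 and the terminal methylene carbon C3. The right-hand side of the methyl member and of the trifluoromethyl member is a single uncharged molecule, a saturated five-membered ring made up of N6, C7, C1, C3 and C8. That molecule has two bonds that the left-hand side lacks, in both members: C8-C3 forms and C7-C1 forms. No pair of bonded atoms comes apart: C8-N6 drops to a single bond, and C3-C1 drops to a single bond. The one group changed from member to member stands on C1: a methyl group in the methyl member, a trifluoromethyl group in the trifluoromethyl member. On the left-hand side it sits directly on an alkene carbon, an atom whose bonds change. On the right-hand side it sits on that same atom, C1, now a ring carbon bonded to C7 and C3.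

A reaction energy is, for both members, the difference between the separate, relaxed molecules of the two sides, left-hand side subtracted from right-hand side; lower means more negative or less positive, and a lower member is named only where the two differ by more than 1.0 kcal/mol; the four numbers rest on the structures optimised in the gas phase; neither the kind of energy nor the level changes: each number is an electronic reaction energy at B3LYP-D3(BJ)/def2-SVP.

The reaction energies in the gas phase are -64.6 kcal/mol (the methyl member) and -69.8 kcal/mol (the trifluoromethyl member); the two differ by 5.2 kcal/mol, with the trifluoromethyl member the lower.

The methyl member has a reaction energy of -61.1 kcal/mol in a conductor-like polarizable continuum model of acetonitrile, the trifluoromethyl member one of -66.5 kcal/mol, so that the trifluoromethyl member lies 5.4 kcal/mol lower.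

Subtracting the methyl member's reaction energy from the trifluoromethyl member's gives the energy of a formal exchange: the trifluoromethyl member's reaction forwards, the methyl member's backwards.

From the gas phase to the conductor-like model of acetonitrile, +3.5 kcal/mol is the shift of the methyl member's reaction energy and +3.3 kcal/mol that of the trifluoromethyl member's; the difference was -5.2 kcal/mol and becomes -5.4 kcal/mol: a change of 0.2 kcal/mol.

Within the class (381 counted pairs from 354 reactions), one reaction energy shifts by 4.3 kcal/mol and a pair's difference by 0.5 kcal/mol (median sizes); in eight pairs out of ten the difference changes by 1.0 kcal/mol at most; for the 298 pairs that can be ranked in the gas phase, the ranking in the conductor-like model of acetonitrile is the same in 280, reversed in none and too close to call in 18; that count includes this pair.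

For one more pair from the class, the difference in the conductor-like model of acetonitrile can be put equal to the one in the gas phase, a rule that is off by 1.0 kcal/mol or less eight times out of ten; in 280 of the 298 ranked pairs the lower member stays the same; the 0.5 kcal/mol of a difference compares with 4.3 kcal/mol for a reaction energy on its own: at least double; the counts compare one setting with the other and give no verdict on the continuum model.

This pair: a change of 0.2 kcal/mol in the difference, within the 1.0 kcal/mol that covers eight pairs in ten; the trifluoromethyl member stays the lower member, in the gas phase and in the conductor-like model of acetonitrile.

How often such an estimate holds was counted on some computed cases of the class; for further cases it may hold less often.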